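Two bonds have to be made in `CO[c:1]1[cH:5][cH:8]o[cH:4]1.FC(F)[CH:3]=[O:9]>>CO[C:1]1=[CH:5][C@@H:8]2O[C@H:4]1[C@@H:3](C(F)F)[O:9]2`: C4-C3 and C8-O9. Read the left side with care. The five-membered ring holds one oxygen, C4 and C8 are the two carbons bonded to it, and C1 carries the methoxy group. In the aldehyde, C3 is doubly bonded to O9 and also carries the difluoromethyl group. So C3 joins the ring at C4, O9 joins it at C8, and a bridge of two atoms spans the old ring. Now compare the right side: C4-C1 and C5-C8 each drop to a single bond, C1-C5 rises to a double bond, and C3-O9 drops to a single bond. As drawn, from left to right, this step is a hetero-Diels-Alder reaction of a diene with a heterodienophile. At the transition state the reacting atoms form a ring of six atoms, in the exo arrangement, with the difluoromethyl group as the reference.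

How high is the barrier? One saddle point can carry several correct numbers, so which kind of energy do you quote, and from which zero do you count? Unless something else is named, barriers are counted from the separated molecules and given in electronic energy, in the gas phase, at ωB97M-V/def2-TZVP//B3LYP-D3(BJ)/def2-SVP. For this step, the calculation arrives at an 11.8 kcal/mol barrier at ωB97M-V/def2-TZVP//B3LYP-D3(BJ)/def2-SVP in the gas phase, in electronic energy, above the separated molecules.

What happens as you leave the bare electronic energy behind? Zero-point energy is the next stop, with a 13.7 kcal/mol barrier at ωB97M-V/def2-TZVP//B3LYP-D3(BJ)/def2-SVP in the gas phase, in electronic energy with zero-point energy, above the separated molecules. Enthalpy brings a 12.9 kcal/mol barrier at ωB97M-V/def2-TZVP//B3LYP-D3(BJ)/def2-SVP in the gas phase, in enthalpy, above the separated molecules. Then comes free energy, and here you meet a 27.2 kcal/mol barrier at ωB97M-V/def2-TZVP//B3LYP-D3(BJ)/def2-SVP in the gas phase, in free energy (harmonic, 1 atm), above the separated molecules. And the low modes? Their treatment after Grimme brings a 27.6 kcal/mol barrier at ωB97M-V/def2-TZVP//B3LYP-D3(BJ)/def2-SVP in the gas phase, in free energy (low modes after Grimme, 1 atm), above the separated molecules. The standard state is still open. For dissolved molecules, the standard state of a free energy is the reference concentration, the same for every species, to which that free energy is referred. Change that reference and the harmonic treatment brings a 25.3 kcal/mol barrier at ωB97M-V/def2-TZVP//B3LYP-D3(BJ)/def2-SVP in the gas phase, in free energy (harmonic, 1 M), above the separated molecules. The treatment of the low modes brings a 25.7 kcal/mol barrier at ωB97M-V/def2-TZVP//B3LYP-D3(BJ)/def2-SVP in the gas phase, in free energy (low modes after Grimme, 1 M), above the separated molecules.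

From where do you count? Two partners offer two zeros: the separated molecules, and the complex they form at the reactant end of the path. Take that second zero and you meet a 15.3 kcal/mol barrier at ωB97M-V/def2-TZVP//B3LYP-D3(BJ)/def2-SVP in the gas phase, in electronic energy, above the complex of the two partners. Its free-energy counterpart is an 18.3 kcal/mol barrier at ωB97M-V/def2-TZVP//B3LYP-D3(BJ)/def2-SVP in the gas phase, in free energy (low modes after Grimme, 1 atm), above the complex of the two partners. The other standard state brings an 18.3 kcal/mol barrier at ωB97M-V/def2-TZVP//B3LYP-D3(BJ)/def2-SVP in the gas phase, in free energy (low modes after Grimme, 1 M), above the complex of the two partners. How far apart do the two zeros lie? Counted from the complex of the two partners the barrier in electronic energy at B3LYP-D3(BJ)/def2-SVP in the gas phase is 6.1 kcal/mol higher than counted from the separated molecules. Keep basis-set superposition in mind: with a double-zeta basis, partners that sit close use each other's basis functions, so the complex and the saddle point both come out a few kcal/mol too low relative to the separated molecules.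

Where does the step lead? The step has a reaction energy of -1.4 kcal/mol at B3LYP-D3(BJ)/def2-SVP in the gas phase, in electronic energy, between the minima at the two ends of the path. The step shows a reaction energy of -8.0 kcal/mol at ωB97M-V/def2-TZVP//B3LYP-D3(BJ)/def2-SVP in the gas phase, in electronic energy, between the minima at the two ends of the path.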